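The bonds to make in `CCC(=O)c1ccc([C:8]#[N+:5][S-:1])cc1.Br[C:4]#[CH:2]>>CCC(=O)c1ccc(-[c:8]2[n:5][s:1][c:4](Br)[cH:2]2)cc1` are C8-C2 and S1-C4. The triple bonds C8-N5 and C2-C4 stay joined but are triple no longer in the product, and nothing comes apart outright. As drawn, from left to right, this step is a 1,3-dipolar cycloaddition of a nitrile sulfide to an alkyne.

On the left, C8 is triple-bonded to N5, N5 carries a positive formal charge, and S1, attached to N5, carries a negative one. The other partner has hydrogen on C2 and bromine on C4, and the bromine is still on C4 in the product. The ketone side chain on the benzene ring is drawn unchanged. The product has a new five-membered ring with sulfur next to nitrogen.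

The saddle point and the minima on both sides were optimised at B3LYP-D3(BJ)/def2-SVP, and every other level here is a single point on those geometries. For anyone planning around a computed barrier, the questions are plain. What does a change of level do to the barrier at this one saddle point? How high is that barrier at each level? And what does the reaction energy come to at each?

Unless something else is named, an energy here is an electronic energy at B3LYP-D3(BJ)/def2-SVP in the gas phase, and a barrier is counted from the separated molecules. Start with a change of basis set alone: going from B3LYP-D3(BJ)/def2-SVP to B3LYP-D3(BJ)/6-31G(d)//B3LYP-D3(BJ)/def2-SVP, in electronic energy in the gas phase, moves the barrier, counted from the separated molecules, by 0.1 kcal/mol, which counts as about the same. Now a different functional on that same basis set: going from B3LYP-D3(BJ)/def2-SVP to M06-2X/6-31G(d)//B3LYP-D3(BJ)/def2-SVP, in electronic energy in the gas phase, raises the barrier, counted from the separated molecules, by 4.1 kcal/mol. Keeping that functional and changing the basis set, going from B3LYP-D3(BJ)/def2-SVP to M06-2X/def2-TZVP//B3LYP-D3(BJ)/def2-SVP, in electronic energy in the gas phase, raises the barrier, counted from the separated molecules, by 5.6 kcal/mol. Two other functionals on that basis set remain. With the first of them, going from B3LYP-D3(BJ)/def2-SVP to PBE0-D3(BJ)/def2-TZVP//B3LYP-D3(BJ)/def2-SVP, in electronic energy in the gas phase, raises the barrier, counted from the separated molecules, by 1.3 kcal/mol. With the second, going from B3LYP-D3(BJ)/def2-SVP to ωB97M-V/def2-TZVP//B3LYP-D3(BJ)/def2-SVP, in electronic energy in the gas phase, raises the barrier, counted from the separated molecules, by 3.7 kcal/mol.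

As for the barriers themselves, with the saddle point and the minima on both sides kept as optimised at B3LYP-D3(BJ)/def2-SVP, the barrier in electronic energy above the separated molecules in the gas phase comes to 8.1 kcal/mol at B3LYP-D3(BJ)/def2-SVP, 8.0 kcal/mol at B3LYP-D3(BJ)/6-31G(d), 12.2 kcal/mol at M06-2X/6-31G(d), 13.7 kcal/mol at M06-2X/def2-TZVP, 9.4 kcal/mol at PBE0-D3(BJ)/def2-TZVP and 11.9 kcal/mol at ωB97M-V/def2-TZVP.

Now the two ends of the step, from the starting molecules to the ring product. The calculation gives a reaction energy in electronic energy between the separate, relaxed molecules of the two sides at B3LYP-D3(BJ)/def2-SVP in the gas phase that comes to -84.6 kcal/mol. The single points start with a reaction energy in electronic energy between the separate, relaxed molecules of the two sides at B3LYP-D3(BJ)/6-31G(d)//B3LYP-D3(BJ)/def2-SVP in the gas phase that comes to -86.2 kcal/mol. Next stands a reaction energy in electronic energy between the separate, relaxed molecules of the two sides at M06-2X/6-31G(d)//B3LYP-D3(BJ)/def2-SVP in the gas phase that comes to -87.3 kcal/mol. After it comes a reaction energy in electronic energy between the separate, relaxed molecules of the two sides at M06-2X/def2-TZVP//B3LYP-D3(BJ)/def2-SVP in the gas phase that comes to -84.2 kcal/mol. The remaining two are a reaction energy in electronic energy between the separate, relaxed molecules of the two sides at PBE0-D3(BJ)/def2-TZVP//B3LYP-D3(BJ)/def2-SVP in the gas phase that comes to -94.3 kcal/mol and a reaction energy in electronic energy between the separate, relaxed molecules of the two sides at ωB97M-V/def2-TZVP//B3LYP-D3(BJ)/def2-SVP in the gas phase that comes to -91.4 kcal/mol.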